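The bonds to be made and broken are read from the labelled reaction `CC(=O)OC[C:5]1(COC(C)=O)[N:4]=[N:6][CH2:1][S:2]1>>CC(=O)OC[C-:5](COC(C)=O)[S+:2]=[CH2:1].[N:4]#[N:6]`. The step drawn here, read from left to right, is a loss of dinitrogen from a 2,5-dihydro-1,3,4-thiadiazole to a reactive thiocarbonyl ylide, which goes on to a thiirane in the Barton-Kellogg olefination. C1-N6 breaks, and N4-C5 breaks; no bond forms between atoms that are unbonded on the reactant side. The reactant side holds one neutral molecule, a five-membered ring of C5, S2, C1, N6 and N4, with a formal charge on none of its atoms. The product side holds two molecules. One is dinitrogen, built from N4 and N6 alone, which bear no hydrogen or other group on either side of the step. N6-N4 is a double bond in the ring and a triple bond in dinitrogen. The other product is an open-chain ylide in which S2 stands between C1 and C5. C1-S2 rises to a double bond. C1 is a methylene carbon on both sides, bonded to nitrogen and sulfur in the ring and to sulfur alone in the ylide. C5 is a quaternary ring carbon that carries two identical arms, each a methylene group linked through oxygen to an acetyl group. In the ylide, C5 bears a formal negative charge. S2 has no charge in the ring and a formal positive charge in the ylide. The two formal charges of the ylide cancel, and the product side is neutral as a whole. The two reaction energies told here are taken between the separate, relaxed molecules of the two sides, as the product side's energy less the reactant side's; the class is one in which one molecule becomes two; energies, geometries and harmonic frequencies alike come from B3LYP-D3(BJ)/def2-SVP, gas phase; free energies are for ideal gases at 298.15 K, each species at 1 atm; the entropy term of a correction is minus that temperature times the change of entropy, so a loss of entropy gives it a plus sign. In electronic energy the reaction energy is 10.6 kcal/mol, in free energy -5.8 kcal/mol: this step's correction comes to -16.4 kcal/mol. By itself the entropy term is -13.3 kcal/mol: each of the two products has translation and rotation of its own, where the one reactant had a single share; beside the entropy term stands -3.1 kcal/mol of zero-point energy and thermal enthalpy. Class aside, over 8,900 computed steps in which one molecule becomes two, none larger than 27 non-hydrogen atoms, the middle one of the corrections is -15.2 kcal/mol; four in five stay between -17.1 kcal/mol and -13.4 kcal/mol; for a similar step of a class not counted here the rule by the count of molecules says: take 15.2 kcal/mol off its electronic reaction energy; margin 1.9 kcal/mol. The margin is too narrow for some kinds of splitting, though, which take off about 18 kcal/mol. Narrowed to this class (36 counted steps) the median correction is -15.4 kcal/mol and four in five fall between -16.4 kcal/mol and -14.7 kcal/mol; the step told here stands at the lower end of that range. The class's own rule puts the reaction energy in free energy of a further step of the class at its electronic reaction energy less 15.4 kcal/mol, margin 1.0 kcal/mol, that range's farthest reach from its median, which covers at least four in five of the counted steps; both margins are on the correction between the two kinds of energy, neither on the level's own error. For this step the count of molecules alone leads to -4.6 kcal/mol, the calculation to -5.8 kcal/mol: a gap of 1.2 kcal/mol, inside the count's margin of 1.9 kcal/mol. The class's rule yields 10.6 kcal/mol less 15.4 kcal/mol, that is -4.8 kcal/mol, and leaves 1.0 kcal/mol to the computed -5.8 kcal/mol: inside the class's margin of 1.0 kcal/mol; on this step the class's rule is the closer of the two. B3LYP-D3(BJ)/def2-SVP puts this step's electronic reaction energy too high: on the same geometries ωB97M-V/def2-TZVP gives +5.5 kcal/mol.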